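`O[CH:5]=[O:8].N=[C:7]=[CH:4][CH2:2]N`

I trace the ring of reacting atoms at the saddle point: C5, C7, C4, C2, H2, O8, six atoms. I commit to that circuit and walk round it.

The partners are `O[CH:5]=[O:8]` and `N=[C:7]=[CH:4][CH2:2]N`. The product is `[H]/N=[C:7]([CH:5](O)[OH:8])\[CH:4]=[CH:2]/N`.

C5 is the carbon of the acid and carries O8 by a double bond. C7 is the central carbon of the other molecule, held between a nitrogen and C4. C5-C7 forms. That joins the two molecules.

Next, the hydrogen. H2 sits on C2, the carbon that also bears the amino group. C2-H2 breaks. O8-H2 forms. The hydrogen has crossed from carbon to oxygen.

Now the bonds between. C5-O8 drops to a single bond. C7-C4 drops to a single bond. C4-C2 rises to a double bond. The circuit is complete, and every atom in it has its valence again.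

The geometries, saddle point and minima alike, were optimised at B3LYP-D3(BJ)/def2-SVP in the gas phase. The other levels are single points on them.

What is open? How high is the barrier? How does the number move when the level changes? What does the dispersion term contribute?

One convention before any energy: unless something else is named, an energy here is an electronic energy at B3LYP-D3(BJ)/def2-SVP in the gas phase, and a barrier is counted from the separated molecules.

I take the barriers one functional after another, and the calculation gives this much: on the geometries optimised at B3LYP-D3(BJ)/def2-SVP, the saddle point's and those of the minima on both sides, the barrier in electronic energy above the separated molecules in the gas phase comes to 42.8 kcal/mol at B3LYP/def2-SVP, 43.5 kcal/mol at M06-2X/def2-TZVP and 37.2 kcal/mol at B3LYP-D3(BJ)/def2-SVP.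

Now the dispersion term alone. By the calculation, at B3LYP-D3(BJ)/def2-SVP, in electronic energy, the D3(BJ) dispersion term lowers the barrier, counted from the separated molecules, by 5.5 kcal/mol.

That leaves the step to the other functional and basis set, where, by the calculation, going from B3LYP-D3(BJ)/def2-SVP to M06-2X/def2-TZVP//B3LYP-D3(BJ)/def2-SVP, in electronic energy in the gas phase, raises the barrier, counted from the separated molecules, by 6.2 kcal/mol.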